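Problem: methyl isocyanate `CN=C=O` and acrylamide `C=CC(N)=O` combine into one product, `C[N:5]=[C:1]=O.C=[CH:9][C:6](N)=O>>C=[CH:9][C:1](=O)[N:5](C)[C:6](N)=O`. How high is the barrier, and what kind of transition state is it? Give the answer in the following convention. The saddle point and the energies are the RGD1 data set's: electronic energies at B3LYP-D3/TZVP in the gas phase, each side as the set optimised it, each molecule on its own. The set assigned the saddle point to this reaction with a trained classifier and reports no path followed from it at a DFT level. Bond orders (Wiberg, IAO basis) and IAO charges are ours, at B3LYP-D3(BJ)/def2-SVP on the set's geometries.

Solution. Read the structures before anything else. In `C[N:5]=[C:1]=O` N5 carries the methyl group and is doubly bonded to C1. In `C=[CH:9][C:6](N)=O` the vinyl carbon C9 is bonded to the amide carbonyl carbon C6. In `C=[CH:9][C:1](=O)[N:5](C)[C:6](N)=O` C9 sits on C1, and N5 sits on C6. So C1-C9 forms, N5-C6 forms, and C6-C9 breaks. N5-C1 drops to a single bond. In effect the isocyanate unit is inserted between the vinyl group and the carbamoyl group. The reacting atoms C1, N5, C6 and C9 make a ring of four atoms at the saddle point.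

What does that ring look like? The optimised structure has 1.86 Å for C1-C9 and 1.72 Å for N5-C6 and 1.67 Å for C6-C9 at the transition state.

How far has each changing bond come? In bond-order terms, C1-C9 has made 44% of its change in bond order, and N5-C6 has made 52% of its change in bond order. For the breaking bond, C6-C9 has made 29% of its change in bond order. Against each new bond: C1-C9 is further along than C6-C9 at the transition state, and at the transition state, N5-C6 is further along than C6-C9. The isocyanate's own bond shows a bond order of 1.47 for N5-C1 at the transition state.

Where does that place the saddle point as a whole? Over the three bonds, the three forming and breaking bonds have made 42% of their change in bond order on average, and the transition state is central.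

How high is the climb? The calculation gives a barrier above the separate reactants that comes to 66.9 kcal/mol. What does the product side look like in energy? Computed for the step is a reaction energy that comes to -16.9 kcal/mol. For the way back there is a reverse barrier above the product that comes to 83.8 kcal/mol.

In short: a barrier of 66.9 kcal/mol above the separate reactants at B3LYP-D3/TZVP; a central transition state.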